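Notes to self on the cycloaddition of `Cl[C:9]1=[CH:4]C[CH:6]=[CH:7]1` and `O=C/[CH:2]=[CH:3]/Cl`. Start with the drawn structures. In the five-membered ring, C9 carries a chlorine and is double-bonded to C4; C6 and C7 share the other double bond, and C9 and C7 are joined by a single bond, so C4, C9, C7 and C6 make up the diene. A methylene group links C4 and C6. In the other molecule, C2 carries the aldehyde group and C3 carries a chlorine, with a double bond between them.

The product is `O=C[C@@H:2]1[C@@H:6]2C[C@@H:4]([C:9](Cl)=[CH:7]2)[C@H:3]1Cl`. Reading the labels across: C4-C3 forms and C6-C2 forms. C9-C7 rises to a double bond. C4-C9 drops to a single bond, C7-C6 drops to a single bond, and C3-C2 drops to a single bond. At the saddle point the reacting atoms form a ring of six atoms; the approach is exo and the diene is s-cis. The whole step: `Cl[C:9]1=[CH:4]C[CH:6]=[CH:7]1.O=C/[CH:2]=[CH:3]/Cl>>O=C[C@@H:2]1[C@@H:6]2C[C@@H:4]([C:9](Cl)=[CH:7]2)[C@H:3]1Cl`.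

The saddle point and the minima on both sides were optimised at B3LYP-D3(BJ)/def2-SVP; every other level is a single point on those geometries. Questions to keep open: how high is the barrier at the geometry's own level, what does each other level give for it, and how much energy does the step release at each?

Convention for the energies: barriers are counted from the separated molecules; unless something else is named they are given in electronic energy, in the gas phase, at B3LYP-D3(BJ)/def2-SVP. For the geometry's own level the calculation finds a barrier in electronic energy above the separated molecules at B3LYP-D3(BJ)/def2-SVP in the gas phase that comes to 7.6 kcal/mol. Same functional name, other basis set and no dispersion term in the name: a barrier in electronic energy above the separated molecules at B3LYP/6-31G(d)//B3LYP-D3(BJ)/def2-SVP in the gas phase that comes to 18.6 kcal/mol. Next in my order comes a barrier in electronic energy above the separated molecules at M06-2X/def2-TZVP//B3LYP-D3(BJ)/def2-SVP in the gas phase that comes to 14.6 kcal/mol. After that there is a barrier in electronic energy above the separated molecules at PBE0-D3(BJ)/def2-TZVP//B3LYP-D3(BJ)/def2-SVP in the gas phase that comes to 9.7 kcal/mol. The remaining level yields a barrier in electronic energy above the separated molecules at ωB97X-D/def2-TZVP//B3LYP-D3(BJ)/def2-SVP in the gas phase that comes to 17.4 kcal/mol.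

Now the reaction energies, same order. The optimisation level has a -28.0 kcal/mol reaction energy in electronic energy between the separate, relaxed molecules of the two sides at B3LYP-D3(BJ)/def2-SVP in the gas phase. Then comes a -18.3 kcal/mol reaction energy in electronic energy between the separate, relaxed molecules of the two sides at B3LYP/6-31G(d)//B3LYP-D3(BJ)/def2-SVP in the gas phase. The third entry is a -27.0 kcal/mol reaction energy in electronic energy between the separate, relaxed molecules of the two sides at M06-2X/def2-TZVP//B3LYP-D3(BJ)/def2-SVP in the gas phase. The fourth is a -31.1 kcal/mol reaction energy in electronic energy between the separate, relaxed molecules of the two sides at PBE0-D3(BJ)/def2-TZVP//B3LYP-D3(BJ)/def2-SVP in the gas phase. The fifth is a -27.1 kcal/mol reaction energy in electronic energy between the separate, relaxed molecules of the two sides at ωB97X-D/def2-TZVP//B3LYP-D3(BJ)/def2-SVP in the gas phase.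

Finally the shifts of the barrier against the geometry's own level. Going from B3LYP-D3(BJ)/def2-SVP to B3LYP/6-31G(d)//B3LYP-D3(BJ)/def2-SVP, in electronic energy in the gas phase, raises the barrier, counted from the separated molecules, by 11.1 kcal/mol. Going from B3LYP-D3(BJ)/def2-SVP to M06-2X/def2-TZVP//B3LYP-D3(BJ)/def2-SVP, in electronic energy in the gas phase, raises the barrier, counted from the separated molecules, by 7.1 kcal/mol. Going from B3LYP-D3(BJ)/def2-SVP to PBE0-D3(BJ)/def2-TZVP//B3LYP-D3(BJ)/def2-SVP, in electronic energy in the gas phase, raises the barrier, counted from the separated molecules, by 2.1 kcal/mol. Going from B3LYP-D3(BJ)/def2-SVP to ωB97X-D/def2-TZVP//B3LYP-D3(BJ)/def2-SVP, in electronic energy in the gas phase, raises the barrier, counted from the separated molecules, by 9.8 kcal/mol.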